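Student: Here is the step, `C=C/[CH:7]=[N+:1](/C)[CH2-:8].CC[C:4]#[C:6]C>>C=C[C@H:7]1[N:1](C)[CH2:8][C:4](CC)=[C:6]1C`; how high is its barrier, and what does its transition state look like?

Tutor: The forecaster's first thought on seeing the structures was that this step should be strongly exothermic. Two pi bonds would be traded for two single bonds, and the charge separation of the dipole would be quenched. Before we follow that thought, let us name what we are looking at.

The step drawn here, read from left to right, is a 1,3-dipolar cycloaddition of an azomethine ylide to an alkyne.

Partner A is `C=C/[CH:7]=[N+:1](\[CH2-:8])C`, which bears N1, C7 and C8, and partner B is `C[C:6]#[C:4]CC`, which bears C4 and C6.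

Now read the drawing with me. C7 carries the vinyl group and is joined to N1 by a double bond. N1 bears a methyl group and the formal positive charge, and C8 is a methylene end with the formal negative charge. On the alkyne, C4 bears the ethyl group and C6 the methyl group. C7-C6 and C8-C4 form, C7-N1 drops to a single bond, and the triple bond between C4 and C6 becomes a double bond. The product ring holds five atoms: C7, N1, C8, C4 and C6.

Back to the forecaster, who saw no more than this. A step this strongly exothermic should have an early transition state, with both new bonds still long. The forecaster reasoned that an alkyne with only a methyl and an ethyl group would lack any electron-withdrawing group to pull the frontier orbitals closer, and that this would keep the barrier up. The forecaster judged that the ease of adding a dipole of this kind would work against that, and it reasoned its way to a single figure for the barrier. The forecaster reasoned that the vinyl group on C7 would spread the terminal charge and blunt that end. It expected the unsubstituted methylene end at C8 to be the more available one. The two alkyne ends should be nearly equivalent, and the forecaster concluded that any asymmetry would come from the dipole. C8-C4 should therefore stand shorter and C7-C6 should stand longer.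

Now we leave the drawings and turn to the calculation, one question at a time, with the geometry coming up next.

The path runs in one stage. The optimised structure has a C7-C6 distance of 2.64 Å at the transition state. The forecast of 2.42 Å for C7-C6 proved 0.22 Å too short. The bond closing from the methylene end measures a C8-C4 distance of 2.29 Å. The forecast of 2.26 Å for C8-C4 proved 0.03 Å too short, which counts as a hit. For scale, the calculation gives a C7-C6 distance of 1.53 Å at the product end of the path and a C8-C4 distance of 1.51 Å.

Lengths are one yardstick, and bond orders are another. Bond orders are Wiberg bond orders in the IAO basis and charges are IAO charges, at B3LYP-D3(BJ)/def2-SVP. The two forming bonds show a bond order of 0.17 for C7-C6 at the transition state and a bond order of 0.28 for C8-C4. The bonds already present in the partners stand at a bond order of 1.27 for C7-N1, a bond order of 2.51 for C6-C4 and a bond order of 1.32 for N1-C8. In terms of progress, C7-C6 stands at 17% of its change in bond order, and C8-C4 stands at 27% of its change in bond order. The two forming bonds have made 22% of their change in bond order on average, with a synchronicity of 0.77 at the transition state. Where does that put the saddle point on the path? The blind forecast that the transition state would be early holds: the saddle point is early.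

Next come the electrons. Partner A has the HOMO of partner A at -4.2 eV at B3LYP-D3(BJ)/def2-SVP and the LUMO of partner A at -0.9 eV at B3LYP-D3(BJ)/def2-SVP. Partner B has the HOMO of partner B at -6.7 eV at B3LYP-D3(BJ)/def2-SVP and the LUMO of partner B at 1.2 eV at B3LYP-D3(BJ)/def2-SVP. The gap from the HOMO of partner A to the LUMO of partner B at B3LYP-D3(BJ)/def2-SVP, 5.5 eV, is smaller than the gap from the HOMO of partner B to the LUMO of partner A at B3LYP-D3(BJ)/def2-SVP, 5.8 eV. In the computed structure, partner A has given up 0.10 e of charge at the transition state, and partner B has taken up 0.10 e of charge at the transition state.

Energies come at the end of our walk. Energies are given in electronic energy at PBE0-D3(BJ)/def2-TZVP//B3LYP-D3(BJ)/def2-SVP in the gas phase and a barrier is counted from the separated molecules, unless something else is named. Bending each partner into shape has its price. The electronic distortion energy of partner A at B3LYP-D3(BJ)/def2-SVP in the gas phase, 6.5 kcal/mol, is smaller than that of partner B, 9.3 kcal/mol. Opposite those costs stands an electronic interaction energy of -14.8 kcal/mol between the two distorted partners at the transition state at B3LYP-D3(BJ)/def2-SVP in the gas phase. From end to end, the step has a reaction energy of -78.7 kcal/mol at PBE0-D3(BJ)/def2-TZVP//B3LYP-D3(BJ)/def2-SVP in the gas phase, in electronic energy, between the separate, relaxed molecules of the two sides.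

That leaves the height of the climb, which is where your question began. Keeping the structures of the saddle point and of the minima on both sides as B3LYP-D3(BJ)/def2-SVP gave them, the barrier in electronic energy above the separated molecules in the gas phase is 3.1 kcal/mol at M06-2X/6-311+G(d,p), 3.7 kcal/mol at ωB97M-V/def2-TZVP, 4.3 kcal/mol at ωB97X-D/6-311+G(d,p) and 2.5 kcal/mol at PBE0-D3(BJ)/def2-TZVP. The blind forecast of 14.0 kcal/mol for the barrier in electronic energy above the separated molecules at PBE0-D3(BJ)/def2-TZVP//B3LYP-D3(BJ)/def2-SVP in the gas phase proved 11.5 kcal/mol too high.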